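`C[CH2:8][C:5](C)(N)[NH:7][N:6]=[CH2:3]`

Two bonds break and one forms in this step: H8-C8 breaks, N7-C5 breaks, and C3-H8 forms. The reactant `C[CH2:8][C:5](C)(N)[NH:7][N:6]=[CH2:3]` carries a methylene carbon, C3, doubly bonded to N6, which is joined through N7 to the quaternary carbon C5; the neighbouring carbon C8 holds the hydrogen H8 that is to be handed over. As drawn, C5-C8 rises to a double bond, N6-N7 rises to a double bond, and C3-N6 drops to a single bond. The molecule thereby splits into two fragments, `[H]/[N:7]=[N:6]/[CH3:3]` and `C/[CH:8]=[C:5](\C)N`. At the saddle point the reacting atoms form a ring of six atoms, running from C3 through N6, N7, C5 and C8 to H8.

The structures say which bonds change, but nothing about the cost. How high is the barrier for this fragmentation, and how does the number depend on the level at which it is evaluated? A convention is needed for what comes next: the level is B3LYP-D3(BJ)/def2-SVP in the gas phase and the energies are given in electronic energy, unless something else is named; a barrier is counted from the minimum at the reactant end of the path. The saddle point and the minima on both sides were optimised at that level, and every other level enters as a single point on those geometries. For the step as optimised, the calculation yields a barrier of 44.6 kcal/mol in electronic energy above the minimum at the reactant end of the path at B3LYP-D3(BJ)/def2-SVP in the gas phase, together with a reaction energy in electronic energy between the minima at the two ends of the path at B3LYP-D3(BJ)/def2-SVP in the gas phase that comes to 16.2 kcal/mol.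

What does the dispersion term contribute? Leaving it out gives a barrier of 44.5 kcal/mol in electronic energy above the minimum at the reactant end of the path at B3LYP/def2-SVP//B3LYP-D3(BJ)/def2-SVP in the gas phase; at B3LYP-D3(BJ)/def2-SVP, in electronic energy, the D3(BJ) dispersion term moves the barrier, counted from the minimum at the reactant end of the path, by 0.1 kcal/mol, which counts as about the same. The accompanying quantity for the two fragments is a reaction energy in electronic energy between the minima at the two ends of the path at B3LYP/def2-SVP//B3LYP-D3(BJ)/def2-SVP in the gas phase that comes to 12.6 kcal/mol.

The remaining two levels are taken in turn. The single points of the next level return a barrier of 50.4 kcal/mol in electronic energy above the minimum at the reactant end of the path at M06-2X/def2-TZVP//B3LYP-D3(BJ)/def2-SVP in the gas phase, with a reaction energy in electronic energy between the minima at the two ends of the path at M06-2X/def2-TZVP//B3LYP-D3(BJ)/def2-SVP in the gas phase that comes to 16.5 kcal/mol. Set against B3LYP-D3(BJ)/def2-SVP, M06-2X/def2-TZVP//B3LYP-D3(BJ)/def2-SVP raises the barrier, counted from the minimum at the reactant end of the path, by 5.8 kcal/mol, both in electronic energy in the gas phase. The final level in the series delivers a barrier of 50.0 kcal/mol in electronic energy above the minimum at the reactant end of the path at ωB97M-V/def2-TZVP//B3LYP-D3(BJ)/def2-SVP in the gas phase and a reaction energy in electronic energy between the minima at the two ends of the path at ωB97M-V/def2-TZVP//B3LYP-D3(BJ)/def2-SVP in the gas phase that comes to 15.3 kcal/mol. Set against B3LYP-D3(BJ)/def2-SVP, ωB97M-V/def2-TZVP//B3LYP-D3(BJ)/def2-SVP raises the barrier, counted from the minimum at the reactant end of the path, by 5.4 kcal/mol, both in electronic energy in the gas phase.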